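Question: which bonds have to be made and broken, named by their atom labels, in the step `C/[N:7]=[N+:2](\C)[N-:8]c1ccccc1Cl.C[C:1]#[CH:3]>>C[N:7]1[N:2](C)[N:8](c2ccccc2Cl)[C:1](C)=[CH:3]1`?

The step drawn here, read from left to right, is a 1,3-dipolar cycloaddition of an azimine to an alkyne.

Two bonds have to be made: N7-C3 and N8-C1. The drawing marks no bond as broken. The double bond N7-N2 drops to a single bond, and the triple bond C3-C1 drops to a double bond.

The azimine `C/[N:7]=[N+:2](\C)[N-:8]c1ccccc1Cl` is an open chain of three nitrogen atoms, N7, N2 and N8, with N2 in the middle. N7 bears a methyl group. N2 bears a second methyl group and the formal positive charge. N8 bears the formal negative charge and an aryl group, a phenyl ring with chlorine on the ring carbon next to the one bonded to N8. The two ends of this chain, N7 and N8, are the atoms that take up the new bonds. The alkyne `C[C:1]#[CH:3]` has a hydrogen atom on C3 and a methyl group on C1. In `C[N:7]1[N:2](C)[N:8](c2ccccc2Cl)[C:1](C)=[CH:3]1`, the aryl-bearing N8 is bonded to the methyl-bearing C1, and the methyl-bearing N7 is bonded to C3. This product is a ring of five atoms, three nitrogens in a row and two carbons, and it carries no formal charges.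

No structure was relaxed in a solvent model: each such model acts on the gas-phase geometries as they are; all barriers rest on electronic energies from B3LYP-D3(BJ)/def2-SVP; a barrier is counted from the separated molecules.

For this step a barrier of 12.2 kcal/mol in the gas phase stands beside one of 14.2 kcal/mol in a conductor-like polarizable continuum model of toluene, and the shift is +2.0 kcal/mol.

Across the 406 steps counted in this class, the shift of the barrier has +2.0 kcal/mol as its median and +0.8 kcal/mol to +3.3 kcal/mol as the span of eight in ten; this step belongs to those counted and lies within that span.

With a further step of the class in view, its barrier in the gas phase plus 2.0 kcal/mol stands for the one in the conductor-like model of toluene, in most cases within 1.3 kcal/mol, the span's greatest distance from the median; no error of a continuum model is in that margin, only the spread of the shift; the margin of this class is larger than half of its median shift (1.3 kcal/mol against 2.0 kcal/mol): in eight of ten counted steps the barrier shifts the same way, by +0.8 kcal/mol at one end and +3.3 kcal/mol at the other.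

Put to this step, the rule gives 12.2 kcal/mol plus 2.0 kcal/mol, or 14.2 kcal/mol: to the tenth the barrier computed in the conductor-like model of toluene; had nothing been added, 2.0 kcal/mol would lie between the two.

How often such an estimate holds was counted on some computed cases of the class; for further cases it may hold less often.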